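How high is the barrier of the step `C/[N:2]=[N+:1](\C)[N-:9]C1CC1.CC(=O)[C:7]#[CH:4]>>CC(=O)[C:7]1=[CH:4][N:9](C2CC2)[N:1](C)[N:2]1C`, and what does its transition state look like?

The forecaster reasoned that the acetyl group would polarise the triple bond and make the terminal carbon C4 the electrophilic end of the alkyne.

As drawn, from left to right, this step is a 1,3-dipolar cycloaddition of an azimine to an alkyne.

Partner A is `C/[N:2]=[N+:1](\C)[N-:9]C1CC1`, which bears N1, N2 and N9, and partner B is `[CH:4]#[C:7]C(C)=O`, which bears C4 and C7.

In partner A the three nitrogens form a chain, N2, N1, N9. N1 carries the formal positive charge and N9 the formal negative charge. N2 is doubly bonded to N1. N1 and N2 each bear a methyl group, while N9 bears the cyclopropyl group. In partner B the triple bond joins C4 and C7. C7 bears the acetyl group, and C4 is the terminal carbon with its hydrogen. Two bonds form, N2-C7 and N9-C4, and the product holds a ring of five atoms, with N1 in it between N2 and N9. N2-N1 drops to a single bond, and C7-C4 drops to a double bond.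

The forecaster reasoned that the anionic N9 should reach for C4. It expected the less nucleophilic N2 to close onto C7. It expected N9-C4 to be the shorter distance at the transition state, and it expected N2-C7 to stay the longer one. The forecaster thought that the cyclopropyl group on N9 would leave the approach open and would slightly raise the nucleophilicity of that nitrogen. The forecaster pictured partner A as a reactive dipole and partner B as a good acceptor. It reasoned that the acetyl group should lower the empty orbital of the alkyne, and it concluded that the pairing should be facile. The barrier above the complex of the two partners was thought to follow from that facile pairing. The forecaster judged the drive toward product to be strong, and it judged the bond lengths at the saddle point to stay above product values. It concluded that the transition state should be central.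

What does the calculation give for the saddle point itself? The optimised saddle point has a single imaginary frequency of 341i cm-1. Of the stretching of the two forming bonds in the imaginary mode, N9-C4 makes up 96%.

Next, the distances across the two new bonds. The optimised structure shows N9-C4 measuring 1.92 Å at the transition state. The forecast of 2.15 Å for N9-C4 was 0.23 Å too long. Across the other side of the ring the calculation finds N2-C7 measuring 2.71 Å. The forecast of 2.40 Å for N2-C7 was 0.31 Å too short. The finished ring has N2-C7 measuring 1.43 Å at the product end of the path and N9-C4 measuring 1.38 Å.

Bond orders are Wiberg bond orders in the IAO basis and charges are IAO charges, at B3LYP-D3(BJ)/def2-SVP. How far has each bond come on that measure? The forming bonds stand at an N9-C4 bond order of 0.43 at the transition state and an N2-C7 bond order of 0.12. The bonds already present in the partners stand at an N2-N1 bond order of 1.46, a C7-C4 bond order of 2.40 and an N1-N9 bond order of 1.24. N9-C4 has covered 36% of the way to its product bond order, and N2-C7 has covered 11% of the way to its product bond order. On average the two forming bonds stand at 23% of their change in bond order. The structure carries a synchronicity of 0.46 at the transition state. The blind forecast that the transition state would be central does not hold: the saddle point is early.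

What of the charge on each partner? Partner A has given up 0.25 e of charge at the transition state, and partner B has taken up 0.25 e of charge at the transition state. For the frontier orbitals, the gap from the HOMO of partner B to the LUMO of partner A at B3LYP-D3(BJ)/def2-SVP, 6.6 eV, is larger than the gap from the HOMO of partner A to the LUMO of partner B at B3LYP-D3(BJ)/def2-SVP, 3.5 eV.

What remains is the energy. Energies are given in free energy (harmonic, 1 atm) at ωB97M-V/def2-TZVP//B3LYP-D3(BJ)/def2-SVP in the gas phase, unless something else is named, and a barrier is counted from the complex of the two partners. Reaching the saddle-point shapes has a cost: the electronic distortion energy of partner A at B3LYP-D3(BJ)/def2-SVP in the gas phase, 4.1 kcal/mol, is smaller than that of partner B, 8.8 kcal/mol. Once so shaped, the two partners meet with an electronic interaction energy of -19.2 kcal/mol between the two distorted partners at the transition state at B3LYP-D3(BJ)/def2-SVP in the gas phase. Over the full path the calculation arrives at a -48.9 kcal/mol reaction energy in free energy (harmonic, 1 atm) between the minima at the two ends of the path at ωB97M-V/def2-TZVP//B3LYP-D3(BJ)/def2-SVP in the gas phase.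

And the barrier asked about at the start? On the geometries optimised at B3LYP-D3(BJ)/def2-SVP, the saddle point's and those of the minima on both sides, the barrier in free energy (harmonic, 1 atm) above the complex of the two partners in the gas phase comes to 7.5 kcal/mol at B3LYP-D3(BJ)/def2-SVP, 9.7 kcal/mol at M06-2X/6-31G(d), 11.0 kcal/mol at M06-2X/def2-TZVP, 10.5 kcal/mol at ωB97X-D/6-311+G(d,p) and 11.0 kcal/mol at ωB97M-V/def2-TZVP. The blind forecast of 16.0 kcal/mol for the barrier in free energy (harmonic, 1 atm) above the complex of the two partners at ωB97M-V/def2-TZVP//B3LYP-D3(BJ)/def2-SVP in the gas phase was 5.0 kcal/mol too high.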